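Notes for later. Start with what sits on the reacting atoms in `C=C[N:4]=[N+:9]=[N-:2].CC(=O)O[CH:8]=[C:6](C)C>>C=C[N:4]1[N:9]=[N:2][C@H:8](OC(C)=O)[C:6]1(C)C`: a vinyl group on N4 at one end of the azide chain, an acetoxy group on C8 of the alkene, two methyl groups on C6, and one hydrogen on C8. The step drawn here, read from left to right, is a 1,3-dipolar cycloaddition of an azide to an alkene.

The left side holds two separate molecules. One is the azide, a chain of three nitrogens, N4, N9 and N2, with a formal plus charge on N9 and a formal minus charge on N2. The other is an ester of acetic acid, with the C6-C8 double bond on its oxygen side. The right side is one molecule, built around a five-membered ring of N4, N9, N2, C8 and C6, with no formal charges left. Two bonds form. N4-C6 is a new bond, joining the vinyl-bearing nitrogen to the dimethyl carbon. N2-C8 is a new bond too, joining the terminal nitrogen to the carbon with the acetoxy group. C6-C8 drops to a single bond, and N4-N9 drops to a single bond. On the right, C8 is a stereocentre, drawn with a defined configuration; the left side has none.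

Both reaction energies are taken between the separate, relaxed molecules of the two sides, the reactant side's energy being taken off the product side's; in this class two molecules become one; energies, geometries and harmonic frequencies alike come from B3LYP-D3(BJ)/def2-SVP, gas phase; 298.15 K, every species an ideal gas at 1 atm. For this step the calculation gives a reaction energy of -28.5 kcal/mol in electronic energy and of -10.1 kcal/mol in free energy: its correction is +18.4 kcal/mol. +15.5 kcal/mol is the entropy term by itself: two freely moving molecules have become one, which trades translation and rotation for vibration; the rest of the correction, +2.9 kcal/mol, is zero-point energy and thermal enthalpy. Whatever the class, over 22,021 computed steps in which two molecules become one, the largest with 28 non-hydrogen atoms, +18.1 kcal/mol is the median correction, and from +16.1 kcal/mol to +19.7 kcal/mol lie four in five; so a step of no known class is estimated by its electronic reaction energy plus 18.1 kcal/mol, with 2.0 kcal/mol as the margin. The margin is too narrow for some kinds of joining, though, whose correction is only about 15 kcal/mol. In this one class 636 steps are counted: median correction +17.5 kcal/mol, four fifths of them between +16.6 kcal/mol and +18.5 kcal/mol; this step lies inside that range. For a further step of the class: add 17.5 kcal/mol to its electronic reaction energy to obtain the one in free energy; margin 1.0 kcal/mol, as far as that range reaches from the median; it is the correction's spread that the margin measures: how accurate the reaction energy is at this level is another matter. Worked on this step, the rule by the count of molecules gives -10.4 kcal/mol; computed: -10.1 kcal/mol; 0.3 kcal/mol apart, inside the count's margin of 2.0 kcal/mol. With the class's median instead, -28.5 kcal/mol plus 17.5 kcal/mol makes -11.0 kcal/mol, 0.9 kcal/mol away from the computed -10.1 kcal/mol, inside the class's margin of 1.0 kcal/mol; on this step the rule by the count of molecules is the closer of the two.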